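What barrier does the step `COC[C:8]#[N+:3][N-:1]/[CH:2]=[N:5]/C>>COC[c:8]1[n:5](C)[cH:2][n:1][n:3]1` have, and what does it allow for on a next step of its class? C8 carries a methoxymethyl group and is triple-bonded to N3, which bears the formal plus charge; N1, bonded to N3, bears the formal minus charge. N5, the other reacting atom, carries a methyl group and is double-bonded to C2, which bears one hydrogen. The step drawn here, read from left to right, is a ring closure of an N-imidoyl nitrile imine to a 4H-1,2,4-triazole. The open chain runs C8, N3, N1, C2, N5, and C8-N5 forms to close it. In the same step, N1-C2 rises to a double bond, C2-N5 drops to a single bond, and C8-N3 goes from a triple to a double bond. The new ring has five atoms, three of them nitrogen, and carries no formal charge; C8 now bears N3, N5 and the methoxymethyl group, and N5 bears C8, C2 and the methyl group. Electronic energies in the gas phase, barriers from the reactant at its lowest located minimum; both levels on geometries from B3LYP-D3(BJ)/def2-SVP. This step's barrier reads 7.9 kcal/mol at B3LYP/def2-SVP and 6.8 kcal/mol at B3LYP-D3(BJ)/def2-SVP, a move by -1.1 kcal/mol. Eight of ten of the 33 steps of its class computed alike show a move between -1.7 kcal/mol and -1.2 kcal/mol, with a median of -1.4 kcal/mol: this step lies over the upper end of that span. The barrier at B3LYP-D3(BJ)/def2-SVP of a next step computed alike is estimated by its barrier at B3LYP/def2-SVP with the class's median added, give or take 0.3 kcal/mol: the sum lay that near in eight of ten or more of the steps counted. This step's own barriers, 7.9 kcal/mol at B3LYP/def2-SVP and 6.8 kcal/mol at B3LYP-D3(BJ)/def2-SVP, differ by 1.1 kcal/mol; the class's median added gives a sum of 6.5 kcal/mol, 0.3 kcal/mol away: within the allowance; the allowance is the longer of the span's two sides from the median, so a step beyond the end nearer the median can still lie within the allowance. This step belongs to the 33 steps counted.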